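`Cl[C:9]([CH:2]=[CH2:1])=[CH2:5].CO/[CH:8]=[CH:7]/[N+](=O)[O-]`

Student: How high is the barrier of this cycloaddition, and how far does the number depend on the level at which it is taken?

Tutor: Begin with the ring of six reacting atoms at the saddle point: C1, C2, C9 and C5 of one molecule, C8 and C7 of the other. The four-carbon partner is `Cl[C:9]([CH:2]=[CH2:1])=[CH2:5]`, with chlorine on C9. The two-carbon partner is `CO/[CH:8]=[CH:7]/[N+](=O)[O-]`, with the methoxy group on C8 and the nitro group on C7. Read the product, `CO[C@@H:8]1[CH2:5][C:9](Cl)=[CH:2][CH2:1][C@H:7]1[N+](=O)[O-]`, against them. C1-C7 forms and C5-C8 forms, so a carbocycle closes. C1-C2 drops to a single bond, C9-C5 drops to a single bond, and C7-C8 drops to a single bond. C2-C9 rises to a double bond, and the chlorine stays on that new double bond. The approach in the calculation is exo.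

Now to your question. The saddle point and the minima on both sides were optimised at B3LYP-D3(BJ)/def2-SVP; every other level is a single point on those structures. A convention comes before any number: energies are given in electronic energy at B3LYP-D3(BJ)/def2-SVP in the gas phase, unless something else is named, and a barrier is counted from the separated molecules. What does the geometry's own level give for the climb? What do the same structures give when the level is exchanged?

For the geometry's own level the answer is a barrier of 15.2 kcal/mol in electronic energy above the separated molecules at B3LYP-D3(BJ)/def2-SVP in the gas phase. Take the other levels one name after another. The first of them yields a barrier of 25.9 kcal/mol in electronic energy above the separated molecules at B3LYP/def2-SVP//B3LYP-D3(BJ)/def2-SVP in the gas phase. With the next basis set in the list the calculation finds a barrier of 19.8 kcal/mol in electronic energy above the separated molecules at B3LYP-D3(BJ)/def2-TZVP//B3LYP-D3(BJ)/def2-SVP in the gas phase. A different level again returns a barrier of 16.7 kcal/mol in electronic energy above the separated molecules at M06-2X/6-31G(d)//B3LYP-D3(BJ)/def2-SVP in the gas phase. The last one has a barrier of 21.1 kcal/mol in electronic energy above the separated molecules at ωB97X-D/6-311+G(d,p)//B3LYP-D3(BJ)/def2-SVP in the gas phase.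

The reaction energies belong in a paragraph of their own. The ring closure comes with a -43.4 kcal/mol reaction energy in electronic energy between the separate, relaxed molecules of the two sides at B3LYP-D3(BJ)/def2-SVP in the gas phase. In the same order of levels, the next entry is a -35.8 kcal/mol reaction energy in electronic energy between the separate, relaxed molecules of the two sides at B3LYP/def2-SVP//B3LYP-D3(BJ)/def2-SVP in the gas phase. Then comes a -36.3 kcal/mol reaction energy in electronic energy between the separate, relaxed molecules of the two sides at B3LYP-D3(BJ)/def2-TZVP//B3LYP-D3(BJ)/def2-SVP in the gas phase. After it stands a -49.8 kcal/mol reaction energy in electronic energy between the separate, relaxed molecules of the two sides at M06-2X/6-31G(d)//B3LYP-D3(BJ)/def2-SVP in the gas phase. The series ends with a -47.1 kcal/mol reaction energy in electronic energy between the separate, relaxed molecules of the two sides at ωB97X-D/6-311+G(d,p)//B3LYP-D3(BJ)/def2-SVP in the gas phase.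

How does each barrier stand against that of the geometry's own level? In electronic energy in the gas phase, the change from B3LYP-D3(BJ)/def2-SVP to B3LYP/def2-SVP//B3LYP-D3(BJ)/def2-SVP raises the barrier, counted from the separated molecules, by 10.7 kcal/mol. In electronic energy in the gas phase, the change from B3LYP-D3(BJ)/def2-SVP to B3LYP-D3(BJ)/def2-TZVP//B3LYP-D3(BJ)/def2-SVP raises the barrier, counted from the separated molecules, by 4.6 kcal/mol. In electronic energy in the gas phase, the change from B3LYP-D3(BJ)/def2-SVP to M06-2X/6-31G(d)//B3LYP-D3(BJ)/def2-SVP raises the barrier, counted from the separated molecules, by 1.5 kcal/mol. In electronic energy in the gas phase, the change from B3LYP-D3(BJ)/def2-SVP to ωB97X-D/6-311+G(d,p)//B3LYP-D3(BJ)/def2-SVP raises the barrier, counted from the separated molecules, by 5.9 kcal/mol.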